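`O=[C:5]=[CH:6]F.C1CC([CH:8]=[O:3])C1`

One position varies here: the group on C6. Four groups are tried there, and I take them in this order: fluoro, methyl, chloro, bromo. That gives four ketenes, `O=C=CF`, `CC=C=O`, `O=C=CCl` and `O=C=CBr`. The other partner stays unchanged across the members: the aldehyde `O=CC1CCC1`, whose ring has four carbons.

Now I write out what all four share. I use the fluoro case as my template: `O=[C:5]=[CH:6]F.C1CC([CH:8]=[O:3])C1>>O=[C:5]1[C@H:6](F)[C@@H:8](C2CCC2)[O:3]1`. The product `O=[C:5]1[O:3][C@H:8](C2CCC2)[C@H:6]1F` holds a new ring of four atoms, three carbons and one oxygen. Its ring atoms are O3, C5, C6 and C8. I count the changes in that ring. C6-C8 forms. C5-O3 forms. C6-C5 drops to a single bond. C8-O3 drops to a single bond. So two new bonds form in this step, and each starting molecule gives up one double bond.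

Next, where does the difference sit? The varied group is bonded directly to C6, and C6 is a reacting atom. It is one bond from C5 and it is the carbon that takes up C8. The group is therefore right on the reacting ring, and the atoms of the aldehyde lie one bond further off. C6 also carries one hydrogen in every member. C5 carries its oxygen and nothing else beyond C6. C8 carries one hydrogen and the carbon ring of the aldehyde.

I can sort the members from the drawings alone. Fluoro, chloro and bromo put a halogen on C6. Methyl puts a carbon there. That makes two groups, three members and one.

I have my questions now. How high is the barrier for each member? Which other quantity changes from member to member along with it? I take one quantity at a time.

Barriers come before anything else. The level is ωB97M-V/def2-TZVP//B3LYP-D3(BJ)/def2-SVP in the gas phase and the energies are given in electronic energy, unless something else is named; a barrier is counted from the separated molecules. The calculation sets the four side by side, in rising order of the barrier in electronic energy above the separated molecules at ωB97M-V/def2-TZVP//B3LYP-D3(BJ)/def2-SVP in the gas phase: the fluoro member, 10.5 kcal/mol; the chloro member, 15.6 kcal/mol; the bromo member, 17.0 kcal/mol; the methyl member, 22.0 kcal/mol. Across the series the spread comes to a range of 11.5 kcal/mol between the lowest and the highest value of the barrier in electronic energy above the separated molecules at ωB97M-V/def2-TZVP//B3LYP-D3(BJ)/def2-SVP in the gas phase in the series.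

I have the heights. Now I want to look inside the saddle points, so I fix my terms: the bond orders are of Wiberg's kind, in the IAO basis and the charges are IAO charges, at B3LYP-D3(BJ)/def2-SVP.

How far have the two new bonds come at each saddle point? I begin with the fluoro group. The two forming bonds have made 31% of their change in bond order on average at the transition state of the fluoro member, and the transition state of the fluoro member is early. Now the methyl group. Here the two forming bonds have made 40% of their change in bond order on average at the transition state of the methyl member, and the transition state of the methyl member is central. I move on to chloro. In the calculation the two forming bonds have made 38% of their change in bond order on average at the transition state of the chloro member, and the transition state of the chloro member is early. Bromo is the last of the four. Here the two forming bonds have made 38% of their change in bond order on average at the transition state of the bromo member, and the transition state of the bromo member is early.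

How evenly do the two new bonds change? I read this member by member. Here I find a synchronicity of 0.71 at the transition state of the fluoro member and a synchronicity of 0.74 at the transition state of the methyl member. Next come a synchronicity of 0.69 at the transition state of the chloro member and a synchronicity of 0.70 at the transition state of the bromo member.

Now the charges, beginning with the atom that carries the group. For C6 the calculation lines the members up, in rising order of the charge on C6 at the transition state: the bromo member, -0.41 e; the chloro member, -0.35 e; the methyl member, -0.30 e; the fluoro member, -0.05 e.

Does the charge on C6 go along with the barrier here?

Among the four members, in four of the six pairs that differ in both, the lower barrier in electronic energy above the separated molecules at ωB97M-V/def2-TZVP//B3LYP-D3(BJ)/def2-SVP in the gas phase goes with the less negative charge on C6 at the transition state, in the other two with the more negative: the two do not go one way together.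

I turn to C5, the partner of C6 in the old double bond. There the calculation lines them up too, in rising order of the charge on C5 at the transition state: the fluoro member, 0.41 e; the bromo member, 0.44 e, and the chloro member, 0.44 e, and the methyl member, 0.44 e, about the same.

Then the two atoms that come from the aldehyde, C8 and O3. I keep each member's pair together. The fluoro saddle point carries 0.22 e on C8 at the transition state of the fluoro member and -0.34 e on O3. In the methyl case I find 0.22 e on C8 at the transition state of the methyl member and -0.34 e on O3. The chloro case has 0.22 e on C8 at the transition state of the chloro member and -0.32 e on O3. For bromo I find 0.22 e on C8 at the transition state of the bromo member and -0.32 e on O3.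

One quantity remains, and it sits at the far side of the step, with the closed ring. The calculation has, in rising order of the reaction energy in electronic energy between the separate, relaxed molecules of the two sides at ωB97M-V/def2-TZVP//B3LYP-D3(BJ)/def2-SVP in the gas phase: the fluoro member, -46.4 kcal/mol; the chloro member, -39.5 kcal/mol; the bromo member, -38.2 kcal/mol; the methyl member, -36.0 kcal/mol.

Does the reaction energy go along with the barrier here?

Among the four members, the reaction energy between the separate, relaxed molecules of the two sides rises with the barrier in electronic energy above the separated molecules at ωB97M-V/def2-TZVP//B3LYP-D3(BJ)/def2-SVP in the gas phase.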